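`O=[C:1]=[CH2:2].FC[C:3]#[CH:9]`

On the alkyne, C3 carries a fluoromethyl group, which places the fluorine one carbon away from a reacting atom, and C9 carries a single hydrogen. On the ketene, C1 carries the oxygen and C2 carries two hydrogens. The reaction as drawn is `O=[C:1]=[CH2:2].FC[C:3]#[CH:9]>>O=[C:1]1[CH2:2][C:3](CF)=[CH:9]1`. The step drawn here, read from left to right, is a [2+2] cycloaddition of a ketene with an alkyne to a cyclobutenone. Two bonds form: C2-C3 joins the methylene end of the ketene to the alkyne carbon bearing the fluoromethyl group, and C1-C9 joins the carbonyl carbon of the ketene to the terminal alkyne carbon. C2-C1 drops to a single bond, and C9-C3 drops to a double bond. The product `O=[C:1]1[CH:9]=[C:3](CF)[CH2:2]1` has C1, C2, C3 and C9 in a four-membered ring. Barriers are heights above the separated molecules; a solvent model enters by single points alone, on the geometries optimised in the gas phase; all barriers rest on electronic energies from B3LYP-D3(BJ)/def2-SVP. The barrier of this step is 24.2 kcal/mol in the gas phase, 23.7 kcal/mol in a conductor-like polarizable continuum model of toluene, a shift of -0.5 kcal/mol with the change of medium. Looking at all 102 counted steps of this class, the shift of the barrier has -0.9 kcal/mol as its median and -1.5 kcal/mol to -0.2 kcal/mol as the span of eight in ten; this step belongs to those counted and lies within that span. As for a further step of this class, its barrier in the gas phase less 0.9 kcal/mol stands for the one in the conductor-like model of toluene, plus or minus 0.7 kcal/mol, the farthest that the span runs from its median; the margin takes up the spread of the shift: how near a continuum model comes to a real solvent is another matter; at 0.7 kcal/mol the margin is over half of the median's 0.9 kcal/mol: the rule says which way the barrier shifts rather than how far. With this step's own numbers the rule reads 24.2 kcal/mol less 0.9 kcal/mol, or 23.3 kcal/mol, and the calculation in the conductor-like model of toluene has 23.7 kcal/mol, a distance of 0.4 kcal/mol, inside the margin; had nothing been taken off, 0.5 kcal/mol would lie between the two.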